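In `C[C:1](=[O:9])[C:2](c1cccnc1)=[C:3]=[O:8].C1C[C:10](=[O:7])C1>>C[C:1]1=[C:2](c2cccnc2)[C:3](=[O:8])[O:7][C:10]2(CCC2)[O:9]1` the bonds to be made are O9-C10 and C3-O7, while O9-C1, C2-C3 and C10-O7 each drop to a single bond and C1-C2 rises to a double bond. The step drawn here, read from left to right, is a [4+2] cycloaddition of an alpha-oxoketene with a carbonyl compound to a 1,3-dioxin-4-one.

The oxoketene, `C[C:1](=[O:9])[C:2](=[C:3]=[O:8])c1cccnc1`, is an open chain. C3 is the ketene carbon, doubly bonded to both C2 and O8. C2 carries two substituents: a pyridine ring, attached through a ring carbon that stands one carbon away from the ring nitrogen, and the acetyl group, whose carbonyl carbon is C1 and whose oxygen is O9. C1 also carries the methyl group. The atoms O9, C1, C2 and C3 make up the four-atom chain that reacts, with O9 and C3 at its ends. The carbonyl compound, `[O:7]=[C:10]1CCC1`, is cyclobutanone: C10 is the carbonyl carbon, O7 is its oxygen, and C10 is a member of a four-membered carbocycle whose other three atoms are methylene groups. The pyridine ring, the methyl group and the methylene groups take no part in the bonds that change.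

What is new in `C[C:1]1=[C:2](c2cccnc2)[C:3](=[O:8])[O:7][C:10]2(CCC2)[O:9]1` is a six-membered ring of C1, C2, C3, O7, C10 and O9, with two ring oxygens. C10 now bears O7 and O9 and is the spiro atom shared with the four-membered ring. C3, with O8 on it, is the carbonyl carbon of a cyclic ester, and the ring double bond joins C1, bearing the methyl group, to C2, bearing the pyridine ring.

Barriers from the complex of the two partners, in electronic energy, in the gas phase, on geometries optimised at B3LYP-D3(BJ)/def2-SVP. Counted from the separated molecules this step's barrier at B3LYP-D3(BJ)/def2-SVP is 0.2 kcal/mol: the two first bind to a complex 10.9 kcal/mol below them, and it is from that complex that the climb to the saddle point starts; so the barriers here count from it. The depth of the complex is no sharp number here: in a double-zeta basis close partners borrow each other's basis functions, and that lowers both the complex and the transition state by a few kcal/mol against the separated molecules. At B3LYP-D3(BJ)/def2-SVP this step's barrier is 11.1 kcal/mol, at ωB97M-V/def2-TZVP 12.8 kcal/mol: a move by +1.7 kcal/mol. In its class, 248 steps computed alike, the same change comes to +3.2 kcal/mol in the median and to between +2.1 kcal/mol and +3.8 kcal/mol in eight of ten: this step lies under the lower end of that span. In eight of ten or more of these steps the class's median, added to the barrier at B3LYP-D3(BJ)/def2-SVP, gave the barrier at ωB97M-V/def2-TZVP to within 1.1 kcal/mol: on a next step of the class computed alike allow for that much. For this step the sum is 14.3 kcal/mol and the barrier at ωB97M-V/def2-TZVP 12.8 kcal/mol: 1.5 kcal/mol apart, outside the allowance; taken as it is, the barrier at B3LYP-D3(BJ)/def2-SVP misses that at ωB97M-V/def2-TZVP by 1.7 kcal/mol; this step is one of the 248 steps counted.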